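Which groups sit on or next to the reacting atoms of `C=CC[N+:5](=[CH2:9])[O-:1].N#CC[CH:8]=[CH2:3]>>C=CC[N:5]1[CH2:9][CH2:3][C@@H:8](CC#N)[O:1]1`? The step drawn here, read from left to right, is a 1,3-dipolar cycloaddition of a nitrone to an alkene.

Start with the nitrone, `C=CC[N+:5](=[CH2:9])[O-:1]`. N5 carries an allyl group and the formal positive charge. It is double-bonded to C9, a methylene end with two hydrogens, and single-bonded to O1, which bears the formal negative charge. The double bond of the allyl group lies outside the reacting atoms and is drawn unchanged on both sides of the arrow.

What does the alkene bring? In `N#CC[CH:8]=[CH2:3]` the double bond joins C3 and C8. C3 is a methylene end. C8 bears one hydrogen and a cyanomethyl group, a methylene carbon that carries the cyano group.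

Which atoms are joined? The two ends of the nitrone meet the two ends of the alkene: C9-C3 is one new bond and O1-C8 the other. The methylene end of the nitrone binds the methylene end of the alkene, and the oxygen binds the carbon with the cyanomethyl group.

What becomes of the bonds already there? C9-N5 drops to a single bond, and C3-C8 drops to a single bond. N5 and O1 are joined by a single bond as drawn on both sides of the arrow.

What is new in the product? `C=CC[N:5]1[CH2:9][CH2:3][C@@H:8](CC#N)[O:1]1` contains a new five-membered ring. N5 keeps the allyl group and has lost its formal charge, as has O1. C8 now bears O1 beside its hydrogen and cyanomethyl group, and is drawn as a stereocentre.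

What shape does the calculation give the saddle point? There the reacting atoms form a ring of five atoms, and the transition state is exo.

Electronic energies in the gas phase, barriers from the separated molecules; both levels on geometries from B3LYP-D3(BJ)/def2-SVP. This step's barrier is 2.8 kcal/mol at B3LYP-D3(BJ)/def2-SVP and 7.9 kcal/mol at B3LYP-D3(BJ)/def2-TZVP: it moves by +5.1 kcal/mol. Of its class 299 steps are computed alike: for them that move has a median of +5.5 kcal/mol, and eight of ten lie between +4.3 kcal/mol and +6.6 kcal/mol: this step lies inside that span. What to allow for on a next step of this class computed alike: 1.2 kcal/mol around the barrier at B3LYP-D3(BJ)/def2-SVP with the class's median added, as in eight of ten or more of these steps. For this step too the sum came within the allowance: 8.3 kcal/mol, 0.4 kcal/mol from its barrier at B3LYP-D3(BJ)/def2-TZVP.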